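What would somebody think on first seeing `C[Si](C)(C)C/[CH:8]=[CH:9]/[O:7][CH2:6][CH:2]=[CH2:1]` next to `C[Si](C)(C)C[C@@H:8]([CH2:1][CH:2]=[CH2:6])[CH:9]=[O:7]`? The forecaster thought of a shift in which six atoms change their bonding in a cyclic array, arranged as a chair. The drawn structures say what has to happen. O7-C6 breaks. C8-C1 forms. C9-O7 rises to a double bond and becomes the aldehyde group, C6-C2 rises to a double bond, C8-C9 drops to a single bond, and C2-C1 drops to a single bond. The trimethylsilylmethyl group stands on C8, one of the two atoms that are to be joined.

How much should that group count? The forecaster reasoned that the vinyl ether part would take on some enolate-like character at C8, while it pictured the allyl part as somewhat cation-like. It reasoned that a carbon-silicon bond one atom away could help a centre short of electrons, but that it would do little for a carbon growing richer. A slight lowering from polarizability and a slight raising from the size of the group were expected to leave the barrier close to that of the parent allyl vinyl ether, and the forecaster guessed a value just beneath it.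

What of the geometry? The forecaster expected a somewhat dissociative saddle point. The breaking bond to oxygen should be stretched past a normal single bond yet still be engaged. The forming carbon-carbon bond was expected to be considerably longer than that, since the forecaster thought that carbon-carbon bonding would develop later than the loosening at oxygen. Judged by bond order, the reacting bonds should each stand roughly midway between the two sides, and the forecaster concluded that the transition state would be central.

Now to what has to be known, item by item. The question of distance begins with the ends of the path: the optimised structures show O7-C6 measuring 1.42 Å at the reactant end of the path and C8-C1 measuring 1.54 Å at the product end of the path. Where does the breaking bond stand at the saddle point? There the calculation finds O7-C6 measuring 1.93 Å at the transition state. On this distance, the forecast of 1.95 Å for O7-C6 came out 0.02 Å too long, which counts as a hit. And the new bond? The same structure has C8-C1 measuring 2.37 Å. The forecast of 2.25 Å for C8-C1 came out 0.12 Å too short, which counts as a hit.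

A distance alone does not tell how much bonding remains, and that calls for a convention: charges are IAO charges and bond orders are Wiberg bond orders in the IAO basis, at B3LYP-D3(BJ)/def2-SVP. The saddle point carries a bond order of 0.44 for O7-C6 at the transition state and a bond order of 0.29 for C8-C1. Set against the two ends of the path, O7-C6 has covered 54% of the way to its product bond order, and C8-C1 has covered 30% of the way to its product bond order. For the pair, the two forming and breaking bonds have made 42% of their change in bond order on average. As to where on the path the saddle point lies, the blind forecast that the transition state would be central holds: the saddle point is central.

How high is the climb? An energy needs its terms stated beforehand: what follows is free energy (low modes after Grimme, 1 atm) at ωB97X-D/def2-TZVP on geometries from B3LYP-D3(BJ)/def2-SVP in the gas phase wherever nothing else is named, with each barrier counted from the reactant at its lowest located minimum. How firmly does the number depend on the functional? The answer is that with the saddle point and the minima on both sides kept as optimised at B3LYP-D3(BJ)/def2-SVP, the barrier in free energy (low modes after Grimme, 1 atm) above the reactant at its lowest located minimum in the gas phase comes to 25.0 kcal/mol at B3LYP-D3(BJ)/def2-SVP, 30.8 kcal/mol at M06-2X/6-31G(d), 27.7 kcal/mol at PBE0-D3(BJ)/def2-SVP, 26.5 kcal/mol at PBE0-D3(BJ)/def2-TZVP and 30.8 kcal/mol at ωB97X-D/def2-TZVP. What does a surrounding medium do? In the continuum treatment, going from the gas phase to the SMD (solvation model based on density) continuum model of acetonitrile at B3LYP-D3(BJ)/def2-SVP, in electronic energy, lowers the barrier, counted from the reactant at its lowest located minimum, by 1.2 kcal/mol. Where does the path end? The product side comes out with a reaction energy of -16.8 kcal/mol in free energy (low modes after Grimme, 1 atm) between the separate, relaxed molecules of the two sides at ωB97X-D/def2-TZVP//B3LYP-D3(BJ)/def2-SVP in the gas phase. The value to set beside the estimate is a barrier of 30.8 kcal/mol in free energy (low modes after Grimme, 1 atm) above the reactant at its lowest located minimum at ωB97X-D/def2-TZVP//B3LYP-D3(BJ)/def2-SVP in the gas phase. Against it, the blind forecast of 29.5 kcal/mol for the barrier in free energy (low modes after Grimme, 1 atm) above the reactant at its lowest located minimum at ωB97X-D/def2-TZVP//B3LYP-D3(BJ)/def2-SVP in the gas phase came out 1.3 kcal/mol too low, which counts as a hit.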